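On seeing `C[C:5](=[N:7]/N)/[C:2](C)=[CH:4]/C>>C[C:5]1=[C:2](C)[CH:4](C)[N:7]1N`, the forecaster thought of a four-electron electrocyclic closure of a conjugated azadiene. The drawing itself settles the connectivity. In the open form, C2 carries a methyl group and is doubly bonded to C4, which bears a methyl group of its own. C5 also carries a methyl group, is joined to C2 and is doubly bonded to N7, which bears the amino group. The new bond C4-N7 closes a ring of four atoms: C4, C2, C5 and N7. C2-C4 drops to a single bond, C5-C2 rises to a double bond and C5-N7 drops to a single bond, so the one double bond in the ring lies between C5 and C2. The substituents stay on the atoms that carry them in the open form, and the amino group remains on N7.

The forecaster reasoned that the open form would enjoy conjugation across C4, C2, C5 and N7. It reasoned that the amino group on N7 would add to that stabilisation by donating into the carbon-nitrogen double bond. The forecaster judged that the closed ring would lose this conjugation and pinch the angles at C4 and N7. The forecaster concluded that the closure would cost energy overall. One would then expect a transition state resembling the product, with the forming bond already short and the ring largely in place. The forecaster argued that this transition state should stand late on the path. The forecaster attached a figure to the barrier and a distance to C4-N7, and it expected both to follow from that costly closure.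

Three questions now stand open: how far apart C4 and N7 are at the saddle point, how far the bonds have come there, and how high the climb is. Along the computed route from the open form to the ring, the path runs in one stage. The optimised saddle point has C4-N7 at 2.23 Å at the transition state. The forecast of 2.05 Å for C4-N7 was 0.18 Å too short. The closed ring has C4-N7 at 1.51 Å at the product end of the path.

For the electronic structure, charges are IAO charges and bond orders are Wiberg bond orders in the IAO basis, at B3LYP-D3(BJ)/def2-SVP. The carbon terminus carries a charge of -0.14 e on C4 at the reactant end of the path and a charge of -0.07 e on C4 at the transition state. The nitrogen terminus carries a charge of -0.18 e on N7 at the reactant end of the path and a charge of -0.24 e on N7 at the transition state. For the forming bond, the calculation has a bond order of 0.50 for C4-N7, and C4-N7 has made 51% of its change in bond order. Within the chain of the open form, the same structure shows a bond order of 1.24 for C2-C4, a bond order of 1.57 for C5-C2 and a bond order of 1.23 for C5-N7. The blind forecast that the transition state would be late does not hold: the saddle point is central.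

Two energies complete the account. Energies are given in electronic energy at M06-2X/def2-TZVP//B3LYP-D3(BJ)/def2-SVP in the gas phase, unless something else is named, and a barrier is counted from the minimum at the reactant end of the path. The closure as a whole comes with a reaction energy of 17.4 kcal/mol in electronic energy between the minima at the two ends of the path at M06-2X/def2-TZVP//B3LYP-D3(BJ)/def2-SVP in the gas phase. The climb to the saddle point is a 64.8 kcal/mol barrier in electronic energy above the minimum at the reactant end of the path at M06-2X/def2-TZVP//B3LYP-D3(BJ)/def2-SVP in the gas phase. The blind forecast of 44.0 kcal/mol for the barrier in electronic energy above the minimum at the reactant end of the path at M06-2X/def2-TZVP//B3LYP-D3(BJ)/def2-SVP in the gas phase was 20.8 kcal/mol too low.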